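Let us put the two structures side by side, `C[C:1](C[C:6](=O)[OH:5])=[C:7](N)N` on the left and `C[C@]1(C(N)(N)O)CC1=O` on the right, and begin where the forecaster began. The forecaster pictured one single rearrangement in which the carboxyl carbon would close onto the alkene carbon while the hydroxyl group would cross over to the carbon that carries the two amino groups. It reasoned that the two amino groups should let that carbon take up positive charge and accept the incoming oxygen. The forecaster judged that the product, a three-membered ring holding a ketone, should lie high above the open acid, and that the conjugation of the reactant would be given up as well. From this it expected a transition state that would look like the product, with the oxygen bridging the two carbons. The breaking carbon-oxygen bond should then be stretched without being severed, and the forming carbon-oxygen bond was expected to be the shorter of the two. For the barrier, the forecaster argued that a reorganization of three bonds that makes such a ring would cost a great deal.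

Now we read the drawing for ourselves. C6-C1 forms and makes a three-membered ring out of C1, the methylene carbon and C6. C7-O5 forms, C6-O5 breaks, and the oxygen keeps its hydrogen throughout. C7-C1 drops to a single bond. The four reacting atoms C1, C6, O5 and C7 make up a ring of four atoms at the saddle point.

What do the distances look like there? The calculation gives C6-C1 at 1.54 Å and C7-O5 at 1.97 Å and C6-O5 at 1.83 Å at the transition state. So the guess that the forming carbon-oxygen bond would be shorter than the breaking one does not hold. For scale, the bond to be broken starts from a C6-O5 distance of 1.36 Å at the reactant end of the path, and the new carbon-oxygen bond ends as a C7-O5 distance of 1.45 Å at the product end of the path.

Before we talk of bond orders, a convention: charges are IAO charges and bond orders are Wiberg bond orders in the IAO basis, at B3LYP-D3(BJ)/def2-SVP. By that measure the calculation finds that C6-C1 has covered 85% of the way to its product bond order at the transition state, while C7-O5 has covered 39% of the way to its product bond order. For the third bond, C6-O5 has covered 59% of the way to its product bond order. On the sequence, along the path C6-C1 changes before C7-O5, and along the path the bonds change in one stage. The travelling oxygen is worth a look as well: the calculation puts a charge of -0.49 e on O5 at the reactant end of the path and then a charge of -0.66 e on O5 at the transition state. Its destination carries a charge of 0.39 e on C7.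

How high is the climb? Again a convention comes in front: barriers are counted from the minimum at the reactant end of the path; unless something else is named they are given in electronic energy, in the gas phase, at ωB97M-V/def2-TZVP//B3LYP-D3(BJ)/def2-SVP. The calculation then says that the same saddle point gives a barrier in electronic energy above the minimum at the reactant end of the path in the gas phase of 66.6 kcal/mol at B3LYP-D3(BJ)/def2-SVP, 69.8 kcal/mol at M06-2X/def2-TZVP and 66.8 kcal/mol at ωB97M-V/def2-TZVP. The far side of the path is given by the calculation as a reaction energy of 39.7 kcal/mol in electronic energy between the minima at the two ends of the path at ωB97M-V/def2-TZVP//B3LYP-D3(BJ)/def2-SVP in the gas phase.

Now we go through the guesses one at a time. On the look of the saddle point, the blind forecast that the transition state would be late holds: this is a late transition state. On the bond that the hydroxyl group leaves, the blind forecast of 1.95 Å for C6-O5 at the transition state came out 0.12 Å too long, which counts as a hit. On the bond that it makes, the forecast of 1.80 Å for C7-O5 came out 0.17 Å too short. And on the height, the blind forecast of 62.0 kcal/mol for the barrier in electronic energy above the minimum at the reactant end of the path at ωB97M-V/def2-TZVP//B3LYP-D3(BJ)/def2-SVP in the gas phase came out 4.8 kcal/mol too low.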